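`CCC(=O)c1cccc([C:3]#[N+:4][S-:9])c1.Br[C:8]#[CH:5]>>CCC(=O)c1cccc(-[c:3]2[n:4][s:9][cH:5][c:8]2Br)c1`

`COCc1cccc([C:3]#[N+:4][S-:9])c1.Br[C:8]#[CH:5]>>COCc1cccc(-[c:3]2[n:4][s:9][cH:5][c:8]2Br)c1`

The two reactions shown share their class: either one, taken from left to right as drawn, is a 1,3-dipolar cycloaddition of a nitrile sulfide to an alkyne.

Both the propanoyl member and the methoxymethyl member start from the same alkyne, which carries bromine on C8 and hydrogen on C5, and from a benzene ring that holds the nitrile sulfide chain of C3, N4 and S9 through C3. In that chain N4 bears a positive formal charge and S9 a negative one. Each left-hand side is two separate molecules. Each right-hand side is one molecule, with a new five-membered ring of one nitrogen, one sulfur and three carbons, joined to the benzene ring by a single bond.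

Two bonds form, the same in both reactions: C3-C8 and S9-C5. Going round the new ring, the atoms run C3, N4, S9, C5, C8. The triple bonds drawn between C3 and N4 and between C8 and C5 are gone, and each of those atom pairs is drawn as a double bond in the ring. The formal charges on N4 and S9 are gone as well.

The one group that changes sits on the benzene ring, meta to the ring carbon that carries C3. In the propanoyl member it is the propanoyl group, joined through its carbonyl carbon; in the methoxymethyl member it is the methoxymethyl group, joined through its methylene carbon. On both sides of each reaction this group stands further off from the atoms whose bonds change, with benzene ring carbons between it and C3.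

Either member's reaction energy is a difference between the separate, relaxed molecules of the two sides: right-hand side less left-hand side; reaction energies are ranked with their signs, the more negative being the lower, and not ranked at 1.0 kcal/mol or less apart; at neither level is a structure relaxed again: reactants and products stand as optimised at B3LYP-D3(BJ)/def2-SVP; gas phase and electronic energy are common to the four reaction energies.

At B3LYP/def2-SVP, -75.3 kcal/mol is computed as the reaction energy of the propanoyl member, -74.1 kcal/mol as that of the methoxymethyl member, so that the propanoyl member lies 1.2 kcal/mol lower.

At B3LYP-D3(BJ)/def2-SVP the propanoyl member shows a reaction energy of -84.3 kcal/mol, the methoxymethyl member one of -83.6 kcal/mol; with a difference of 0.7 kcal/mol no lower member is named.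

The difference, the methoxymethyl member's reaction energy less the propanoyl member's, is itself a reaction energy: that of a formal exchange, the methoxymethyl member's reaction run forwards and the propanoyl member's run backwards.

From B3LYP/def2-SVP to B3LYP-D3(BJ)/def2-SVP, -9.0 kcal/mol is the shift of the propanoyl member's reaction energy and -9.5 kcal/mol that of the methoxymethyl member's; the difference between the two changes by 0.5 kcal/mol, from +1.2 kcal/mol to +0.7 kcal/mol.

Within the class (363 counted pairs from 281 reactions), the median sizes are 8.2 kcal/mol for the shift of a reaction energy and 0.3 kcal/mol for the change of a difference; in eight pairs out of ten the change stays at 0.9 kcal/mol or less; a lower member can be named at B3LYP/def2-SVP in 216 pairs: at B3LYP-D3(BJ)/def2-SVP the same member is lower in 176, the other in none, and the call is too close in 40; this pair is part of that count.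

Given a further pair from this class, the difference at B3LYP/def2-SVP serves as the estimate at B3LYP-D3(BJ)/def2-SVP, to within 0.9 kcal/mol eight times out of ten; the lower member stays the lower in 176 of 216 pairs that can be ranked; the 0.3 kcal/mol of a difference compares with 8.2 kcal/mol for a reaction energy on its own: at least double; the accuracy of either level is not what these counts test.

Held against that rule, this pair's difference changes by 0.5 kcal/mol, within the rule's 0.9 kcal/mol; the ranking that can be given at B3LYP/def2-SVP, with the propanoyl member lower, is too close to call at B3LYP-D3(BJ)/def2-SVP.

How often such an estimate holds was counted on some computed cases of the class; for further cases it may hold less often.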